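The azomethine ylide `C/[N+:3]([CH2-:8])=[CH:1]/c1ccccc1` has two carbon ends on either side of N3. C1 carries a phenyl group and one hydrogen, C8 is a bare methylene end with the formal negative charge, and N3 bears a methyl group and the formal positive charge. In the alkyne `FC[C:6]#[CH:4]`, C4 is the terminal carbon, and the internal carbon C6 carries the fluoromethyl group. Either end of the ylide can meet either end of the alkyne, and each pairing closes a five-membered ring.

One branch of the fork is the substituted carbon at unsubstituted carbon path, `C/[N+:3]([CH2-:8])=[CH:1]/c1ccccc1.FC[C:6]#[CH:4]>>C[N:3]1[CH2:8][C:6](CF)=[CH:4][C@@H:1]1c1ccccc1`. Here two bonds form, C1-C4 and C8-C6, and the fluoromethyl group ends up on the ring carbon bonded to C8. The other branch is the substituted carbon at substituted carbon path, `C/[N+:3]([CH2-:8])=[CH:1]/c1ccccc1.FC[C:6]#[CH:4]>>C[N:3]1[CH2:8][CH:4]=[C:6](CF)[C@@H:1]1c1ccccc1`. Its two new bonds are C1-C6 and C8-C4, and its product `C[N:3]1[CH2:8][CH:4]=[C:6](CF)[C@@H:1]1c1ccccc1` has the fluoromethyl group on the ring carbon bonded to C1. On both branches C1-N3 drops to a single bond, and the ring keeps a double bond between C4 and C6.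

From the structures alone, a choice between the branches would rest on the ends of each partner. The forecaster reasoned that the phenyl group would draw negative character away from C1. C8 should then carry the larger share of the filled orbital and lead the attack. The larger accepting lobe of the alkyne should sit on C4, and that end should also be the more accessible one. The forecaster judged that joining C8 to C4 would suit both arguments. The forecaster argued that the small fluoromethyl group on C6 would do little harm beside the phenyl group on C1. The forecaster expected that the substituted carbon at substituted carbon path would have the lower barrier.

Unless the sentence names something else, read every energy as electronic energy at ωB97M-V/def2-TZVP on geometries from B3LYP-D3(BJ)/def2-SVP in the gas phase and every barrier as measured from the separated molecules. The blind forecast that the substituted carbon at substituted carbon path would have the lower barrier does not hold: the barrier in electronic energy above the separated molecules at ωB97M-V/def2-TZVP//B3LYP-D3(BJ)/def2-SVP in the gas phase on the substituted carbon at substituted carbon path, -1.1 kcal/mol, and that on the substituted carbon at unsubstituted carbon path, -1.1 kcal/mol, are about the same. Stated as a gap, the barrier in electronic energy above the separated molecules at ωB97M-V/def2-TZVP//B3LYP-D3(BJ)/def2-SVP in the gas phase of the substituted carbon at unsubstituted carbon path and that of the substituted carbon at substituted carbon path lie 0.0 kcal/mol apart, which counts as about the same. The substituted carbon at substituted carbon path and the substituted carbon at unsubstituted carbon path lie too close to name a winner.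

At each transition state the reacting atoms form a ring of five atoms. For the bonds and atoms of these structures, the charges are IAO charges and the bond orders are of Wiberg's kind, in the IAO basis, at B3LYP-D3(BJ)/def2-SVP. The transition state is early in both paths. On the progress of the new bonds, the mean share of their change in bond order that the two forming bonds have made at the transition state of the substituted carbon at substituted carbon path, 19%, and that at the transition state of the substituted carbon at unsubstituted carbon path, 19%, are about the same. The branch through C1-C4 shows a synchronicity of 0.98 at the transition state of the substituted carbon at unsubstituted carbon path, and at the transition state of the substituted carbon at unsubstituted carbon path, C1-C4 and C8-C6 are about equally far along. Across the two branches, the synchronicity at the transition state of the substituted carbon at substituted carbon path, 0.77, is smaller than that at the transition state of the substituted carbon at unsubstituted carbon path, 0.98.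

The charges on the reacting carbons come next. The phenyl-bearing end shows C1 with a charge of -0.12 e at the transition state of the substituted carbon at unsubstituted carbon path, beside C1 with a charge of -0.14 e at the transition state of the substituted carbon at substituted carbon path. At the methylene end, the charge on C8 at the transition state of the substituted carbon at unsubstituted carbon path, -0.29 e, is more negative than that at the transition state of the substituted carbon at substituted carbon path, -0.26 e. The alkyne carbons of the first branch show C4 with a charge of -0.23 e at the transition state of the substituted carbon at unsubstituted carbon path and C6 with a charge of -0.09 e. Those of the second branch show C4 with a charge of -0.24 e at the transition state of the substituted carbon at substituted carbon path and C6 with a charge of -0.08 e.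

Between the two ring products, the reaction energy in electronic energy between the separate, relaxed molecules of the two sides at ωB97M-V/def2-TZVP//B3LYP-D3(BJ)/def2-SVP in the gas phase on the substituted carbon at unsubstituted carbon path, -88.1 kcal/mol, is higher than that on the substituted carbon at substituted carbon path, -89.3 kcal/mol. A second pair of barriers completes the comparison: the barrier in electronic energy above the separated molecules at B3LYP-D3(BJ)/def2-SVP in the gas phase on the substituted carbon at substituted carbon path, -3.5 kcal/mol, and that on the substituted carbon at unsubstituted carbon path, -2.7 kcal/mol, are about the same.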